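Two bonds have to be made in `Cl[C:7]1=[CH:4]C[CH:2]=[CH:6]1.CCC[CH:9]=[O:8]>>CCC[C@@H:9]1[C@@H:4]2C[C@@H:2]([CH:6]=[C:7]2Cl)[O:8]1`: C4-C9 and C2-O8. No bond is lost outright. C4-C7 drops to a single bond. C6-C2 drops to a single bond. C9-O8 drops to a single bond. C7-C6 rises to a double bond. I check the ends. C4 and C2 are joined through a methylene carbon, and C7 carries the chlorine atom. C9 carries the propyl group. The methylene carbon becomes a bridge of one atom between C4 and C2. That settles the connectivity, and I move on.

The step drawn here, read from left to right, is a hetero-Diels-Alder reaction of a diene with a heterodienophile.

Now the saddle point. I take it as optimised at B3LYP-D3(BJ)/def2-SVP, along with the minima on both sides. Its reacting atoms form a ring of six atoms, and it is the exo saddle point. Every other level is a single point on those structures. I have three questions. What does each change of level do to the barrier? How high is the barrier at each level? What is the reaction energy at each?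

Unless the sentence names something else, read every energy as electronic energy at B3LYP-D3(BJ)/def2-SVP in the gas phase and every barrier as measured from the separated molecules.

I take the shifts first, one level at a time, and I keep to that order. My first stop: from B3LYP-D3(BJ)/def2-SVP to B3LYP/6-31G(d)//B3LYP-D3(BJ)/def2-SVP the barrier, counted from the separated molecules, rises by 7.0 kcal/mol; both barriers are in electronic energy in the gas phase. My second stop: from B3LYP-D3(BJ)/def2-SVP to M06-2X/6-311+G(d,p)//B3LYP-D3(BJ)/def2-SVP the barrier, counted from the separated molecules, rises by 3.8 kcal/mol; both barriers are in electronic energy in the gas phase. My third stop: from B3LYP-D3(BJ)/def2-SVP to PBE0-D3(BJ)/def2-TZVP//B3LYP-D3(BJ)/def2-SVP the barrier, counted from the separated molecules, moves by 0.1 kcal/mol: the two values count as about the same; both barriers are in electronic energy in the gas phase.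

Now the barriers themselves, in the same order. My anchor is the geometry's own level, with a 17.5 kcal/mol barrier at B3LYP-D3(BJ)/def2-SVP in the gas phase, in electronic energy, above the separated molecules. The first single point carries a 24.5 kcal/mol barrier at B3LYP/6-31G(d)//B3LYP-D3(BJ)/def2-SVP in the gas phase, in electronic energy, above the separated molecules. The second carries a 21.3 kcal/mol barrier at M06-2X/6-311+G(d,p)//B3LYP-D3(BJ)/def2-SVP in the gas phase, in electronic energy, above the separated molecules. The third carries a 17.6 kcal/mol barrier at PBE0-D3(BJ)/def2-TZVP//B3LYP-D3(BJ)/def2-SVP in the gas phase, in electronic energy, above the separated molecules.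

That leaves the two ends of the path, and I walk the levels once more. I begin again at the anchor, with a reaction energy of -9.3 kcal/mol at B3LYP-D3(BJ)/def2-SVP in the gas phase, in electronic energy, between the separate, relaxed molecules of the two sides. The first single point carries a reaction energy of -3.4 kcal/mol at B3LYP/6-31G(d)//B3LYP-D3(BJ)/def2-SVP in the gas phase, in electronic energy, between the separate, relaxed molecules of the two sides. The second carries a reaction energy of -11.6 kcal/mol at M06-2X/6-311+G(d,p)//B3LYP-D3(BJ)/def2-SVP in the gas phase, in electronic energy, between the separate, relaxed molecules of the two sides. The third carries a reaction energy of -13.4 kcal/mol at PBE0-D3(BJ)/def2-TZVP//B3LYP-D3(BJ)/def2-SVP in the gas phase, in electronic energy, between the separate, relaxed molecules of the two sides.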